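In the reaction `c1ccc(cc1)Oc1ccc(-c2csc3c2c(N)ncc3-c2cn(C(=O)[CH:8]=[CH2:4])nc2)cc1.[C:6](F)(F)F>>n1n(cc(c1)-c1cnc(N)c2c(csc12)-c1ccc(cc1)Oc1ccccc1)C([CH:8][CH2:4][C:6](F)(F)F)=O`, C8 bears one hydrogen and the carbonyl group, whose carbon is bonded to a ring nitrogen. C4 bears two hydrogens and no other group. C6 is the central carbon of the trifluoromethyl radical and carries three fluorine atoms. The ring with the acylated nitrogen links through one of its carbons to a fused ring system bearing an amino group and a phenoxyphenyl group, and no atom of that system is bonded to C4, C6 or C8. The drawing shows an addition of a carbon radical at the methylene carbon of an alkene that bears a carbonyl group. One new bond forms, C4-C6, and C4-C8 falls to a single bond. No bond breaks in the drawing. In the product, C8 is the radical carbon, bonded to the carbonyl carbon, and C4 is a methylene group between C8 and C6. How far apart are C4 and C6 in the transition structure? How does C4-C8 there compare with the same bond on each side of the step? The double bond has C4-C8 of length 1.33 Å at the reactant end of the path. The computed saddle point has C4-C6 at 2.51 Å in the transition structure and a C4-C8 distance of 1.34 Å in the transition structure. The two single bonds of the product appear with C4-C6 of length 1.51 Å at the path's product end and a C4-C8 distance of 1.48 Å at the end of the path. How high is the barrier to this addition, and how much energy separates the two sides of the step? For these energies, the measure is gas-phase electronic energy, from the two partners' complex. OrbMol v2 (a neural network potential) produced both geometries and energies. The computation shows a 2.7 kcal/mol barrier. The step as a whole carries a -40.8 kcal/mol reaction energy, between the minima at either end. The start is one located arrangement of the partners, in one conformer, which need not be the lowest. The potential approximates ωB97M-V in def2-TZVPD.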